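`C[C:5]1=[CH:7][CH2:4][CH2:9][CH:1]=[C:10]1c1ccccn1.[CH:3]#[CH:2]`

One position varies in this series: C10, a carbon of a six-membered ring, which carries a second ring as its substituent. Four groups are tried there: 2-pyridyl, 3-pyridyl, 2-furyl and 4-pyridyl. For the 2-pyridyl member the whole reaction is `C[C:5]1=[CH:7][CH2:4][CH2:9][CH:1]=[C:10]1c1ccccn1.[CH:3]#[CH:2]>>C[c:5]1[cH:7][cH:4][cH:9][cH:1][c:10]1-c1ccccn1.[CH2:3]=[CH2:2]`. The two partners are `C[C:5]1=[CH:7][CH2:4][CH2:9][CH:1]=[C:10]1c1ccccn1`, a six-membered carbon ring with a methyl group and the varied group on neighbouring carbons, and the acetylene `[CH:3]#[CH:2]`. All four members share the reacting part. C4 and C9 are neighbours in the ring, and each is a saturated carbon. C4 gives up H4 and C9 gives up H9. Both hydrogens go to the acetylene, H4 to C3 and H9 to C2. H4-C3 and H9-C2 form; H4-C4 and C9-H9 break. All four of these changes belong to the same reaction step. The acetylene ends as the ethylene `C=C`, and the six-membered ring ends as the benzene ring of `C[c:5]1[cH:7][cH:4][cH:9][cH:1][c:10]1-c1ccccn1`. Along the way C4-C9, C4-C7 and C9-C1 gain double-bond character.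

What differs between the members sits outside that reacting part. C10 is bonded to C1, and C1 is bonded to C9, which puts the varied group two ring bonds away from C9. C4 lies opposite C10 in the ring, three ring bonds away in either direction. C10 itself carries neither of the two hydrogens. As drawn, the members fall into two groups by the ring on C10. Three of them, `C[C:5]1=[CH:7][CH2:4][CH2:9][CH:1]=[C:10]1c1ccccn1`, `C[C:5]1=[CH:7][CH2:4][CH2:9][CH:1]=[C:10]1c1cccnc1` and `C[C:5]1=[CH:7][CH2:4][CH2:9][CH:1]=[C:10]1c1ccncc1`, carry a six-membered ring with one nitrogen. They differ in the place of that nitrogen. In the 2-pyridyl member it is bonded directly to the carbon attached to C10, in the 3-pyridyl member one carbon stands between them, and in the 4-pyridyl member the nitrogen lies opposite that carbon. The fourth, `C[C:5]1=[CH:7][CH2:4][CH2:9][CH:1]=[C:10]1c1ccco1`, carries a five-membered ring with one oxygen. That oxygen is bonded directly to the carbon attached to C10, and this gives the 2-furyl member one drawn feature in common with the 2-pyridyl member: a ring atom other than carbon right beside the point of attachment.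

Two questions are open. How high is the barrier for each group on C10? And which other quantity changes from member to member along with it? The setting, unless another is named: electronic energy, ωB97M-V/def2-TZVP//B3LYP-D3(BJ)/def2-SVP, the gas phase, with a barrier measured from the separated molecules.

In rising order of the barrier in electronic energy above the separated molecules at ωB97M-V/def2-TZVP//B3LYP-D3(BJ)/def2-SVP in the gas phase: the 4-pyridyl member, 34.2 kcal/mol, and the 2-pyridyl member, 34.3 kcal/mol, and the 3-pyridyl member, 34.3 kcal/mol, and the 2-furyl member, 34.4 kcal/mol, about the same. The four members span a range of 0.2 kcal/mol between the lowest and the highest value of the barrier in electronic energy above the separated molecules at ωB97M-V/def2-TZVP//B3LYP-D3(BJ)/def2-SVP in the gas phase in the series.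

The reaction energy is the next quantity to ask about. In rising order of the reaction energy in electronic energy between the separate, relaxed molecules of the two sides at ωB97M-V/def2-TZVP//B3LYP-D3(BJ)/def2-SVP in the gas phase: the 2-furyl member, -49.9 kcal/mol, and the 2-pyridyl member, -49.6 kcal/mol, and the 3-pyridyl member, -49.6 kcal/mol, and the 4-pyridyl member, -49.6 kcal/mol, about the same.

Then the geometry of the saddle point. What are the two distances between the moving hydrogens and the acetylene carbons? Among the pyridyl members, H4-C3 at the transition state of the 2-pyridyl member, 1.52 Å, and H9-C2, 1.51 Å, are about the same, and H4-C3 at the transition state of the 3-pyridyl member, 1.51 Å, and H9-C2, 1.52 Å, are about the same. H4-C3 at the transition state of the 4-pyridyl member, 1.52 Å, and H9-C2, 1.51 Å, are about the same, and H4-C3 at the transition state of the 2-furyl member, 1.52 Å, and H9-C2, 1.50 Å, are about the same.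

Distances alone leave open how much of the bonding change has taken place, and the next questions call for a measure of it. By bond order is meant the Wiberg bond order in the IAO basis, by charge the IAO charge, at B3LYP-D3(BJ)/def2-SVP. Where on the path does the transition state stand? The transition state is early in all four members. What share of the change has been made there? The four forming and breaking bonds have made 34% of their change in bond order on average at the transition state of the 2-pyridyl member, and the four forming and breaking bonds have made 34% of their change in bond order on average at the transition state of the 3-pyridyl member. The four forming and breaking bonds have made 34% of their change in bond order on average at the transition state of the 4-pyridyl member, and the four forming and breaking bonds have made 34% of their change in bond order on average at the transition state of the 2-furyl member.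

How evenly is that change spread over the bonds of each member? H4-C3, H9-C2, H4-C4 and C9-H9 are about equally far along at the transition state of the 2-pyridyl member, and H4-C3, H9-C2, H4-C4 and C9-H9 are about equally far along at the transition state of the 3-pyridyl member. At the transition state of the 4-pyridyl member, H4-C3, H9-C2, H4-C4 and C9-H9 are about equally far along. For the member with the five-membered ring the calculation reports two pairs: at the transition state of the 2-furyl member, H9-C2 and H4-C3 are about equally far along, and at the transition state of the 2-furyl member, C9-H9 and H4-C4 are about equally far along. A single index covers the evenness of each member, and the calculation assigns a synchronicity of 0.98 at the transition state of the 2-pyridyl member and a synchronicity of 0.98 at the transition state of the 3-pyridyl member. The remaining two members have a synchronicity of 0.98 at the transition state of the 4-pyridyl member and a synchronicity of 0.97 at the transition state of the 2-furyl member.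

The last quantity is the charge on the atoms that meet in the new bonds, taken member by member. What does the moving hydrogen carry on its way to C3? The calculation assigns H4 with a charge of 0.14 e at the transition state of the 2-pyridyl member, H4 with a charge of 0.14 e at the transition state of the 3-pyridyl member and H4 with a charge of 0.14 e at the transition state of the 4-pyridyl member. The remaining case is H4 with a charge of 0.13 e at the transition state of the 2-furyl member. And the acetylene carbon that receives the other hydrogen? Its values are C2 with a charge of -0.24 e at the transition state of the 2-pyridyl member, C2 with a charge of -0.23 e at the transition state of the 3-pyridyl member and C2 with a charge of -0.23 e at the transition state of the 4-pyridyl member, and the set closes with C2 with a charge of -0.24 e at the transition state of the 2-furyl member.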